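`CO[C:9]([CH:4]=[CH2:6])=[CH2:2].FC[CH:8]=[O:5]`

Two bonds have to be made, C6-C8 and C2-O5, in the reaction `CO[C:9]([CH:4]=[CH2:6])=[CH2:2].FC[CH:8]=[O:5]>>CO[C:9]1=[CH:4][CH2:6][C@@H:8](CF)[O:5][CH2:2]1`. The step drawn here, read from left to right, is a hetero-Diels-Alder reaction of a diene with a heterodienophile. In the drawing, nothing has to be broken outright, yet other bonds must change as well. Take the atoms in turn. The diene runs C2, C9, C4, C6, with the methoxy group on C9. C8 is the carbonyl carbon that bears the fluoromethyl group, and O5 is its oxygen. On the way to the drawn product, C6-C4 drops to a single bond, C9-C2 drops to a single bond, and C8-O5 drops to a single bond. C4-C9 rises to a double bond. The product holds a six-membered ring of C2, C9, C4, C6, C8 and O5.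

Where do the structures come from? The saddle point and the minima on both sides were optimised at B3LYP-D3(BJ)/def2-SVP, and every other level is a single point on those geometries. At the saddle point the reacting atoms form a ring of six atoms, and the shape is exo.

A sceptic now has questions. How much does the barrier depend on the level used to evaluate those geometries? Does each level shift it the same way, and by how much? One convention must be settled ahead of any number: unless the sentence names something else, read every energy as electronic energy at B3LYP-D3(BJ)/def2-SVP in the gas phase and every barrier as measured from the separated molecules.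

Two of the other levels share a functional and differ in basis set. What does each of them do? Going from B3LYP-D3(BJ)/def2-SVP to M06-2X/6-31G(d)//B3LYP-D3(BJ)/def2-SVP, in electronic energy in the gas phase, raises the barrier, counted from the separated molecules, by 2.1 kcal/mol. Going from B3LYP-D3(BJ)/def2-SVP to M06-2X/def2-TZVP//B3LYP-D3(BJ)/def2-SVP, in electronic energy in the gas phase, raises the barrier, counted from the separated molecules, by 6.3 kcal/mol. The remaining two carry functionals of their own, and the same question goes to them. Going from B3LYP-D3(BJ)/def2-SVP to ωB97M-V/def2-TZVP//B3LYP-D3(BJ)/def2-SVP, in electronic energy in the gas phase, raises the barrier, counted from the separated molecules, by 6.6 kcal/mol. Going from B3LYP-D3(BJ)/def2-SVP to ωB97X-D/6-311+G(d,p)//B3LYP-D3(BJ)/def2-SVP, in electronic energy in the gas phase, raises the barrier, counted from the separated molecules, by 5.8 kcal/mol.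

Shifts alone leave the heights unstated, so what are the barriers themselves? The calculation starts from a 22.1 kcal/mol barrier at B3LYP-D3(BJ)/def2-SVP in the gas phase, in electronic energy, above the separated molecules. Beside it stands a 24.2 kcal/mol barrier at M06-2X/6-31G(d)//B3LYP-D3(BJ)/def2-SVP in the gas phase, in electronic energy, above the separated molecules. Next comes a 28.4 kcal/mol barrier at M06-2X/def2-TZVP//B3LYP-D3(BJ)/def2-SVP in the gas phase, in electronic energy, above the separated molecules. The third single point yields a 28.7 kcal/mol barrier at ωB97M-V/def2-TZVP//B3LYP-D3(BJ)/def2-SVP in the gas phase, in electronic energy, above the separated molecules. The fourth yields a 27.9 kcal/mol barrier at ωB97X-D/6-311+G(d,p)//B3LYP-D3(BJ)/def2-SVP in the gas phase, in electronic energy, above the separated molecules.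

Now the other end of the step: what energy separates the two sides? The starting figure is a reaction energy of -30.0 kcal/mol at B3LYP-D3(BJ)/def2-SVP in the gas phase, in electronic energy, between the separate, relaxed molecules of the two sides. Beside it stands a reaction energy of -36.5 kcal/mol at M06-2X/6-31G(d)//B3LYP-D3(BJ)/def2-SVP in the gas phase, in electronic energy, between the separate, relaxed molecules of the two sides. Next comes a reaction energy of -30.5 kcal/mol at M06-2X/def2-TZVP//B3LYP-D3(BJ)/def2-SVP in the gas phase, in electronic energy, between the separate, relaxed molecules of the two sides. The third single point yields a reaction energy of -29.5 kcal/mol at ωB97M-V/def2-TZVP//B3LYP-D3(BJ)/def2-SVP in the gas phase, in electronic energy, between the separate, relaxed molecules of the two sides. The fourth yields a reaction energy of -29.1 kcal/mol at ωB97X-D/6-311+G(d,p)//B3LYP-D3(BJ)/def2-SVP in the gas phase, in electronic energy, between the separate, relaxed molecules of the two sides.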